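`COC(=O)c1cccc([C:3]#[N+:9][S-:5])c1.Cl[C:6]#[CH:8]`

A benzene ring carrying a methyl ester group sits on C3 and a chlorine atom sits on C6 in the reaction `COC(=O)c1cccc([C:3]#[N+:9][S-:5])c1.Cl[C:6]#[CH:8]>>COC(=O)c1cccc(-[c:3]2[n:9][s:5][c:6](Cl)[cH:8]2)c1`. The step drawn here, read from left to right, is a 1,3-dipolar cycloaddition of a nitrile sulfide to an alkyne. The nitrile sulfide is `COC(=O)c1cccc([C:3]#[N+:9][S-:5])c1`, a chain of three atoms, C3, N9 and S5, with a triple bond between C3 and N9, a formal positive charge on N9 and a formal negative charge on S5. S5 stands at the end of this chain, bonded to N9 alone. On the benzene ring, the ester group stands meta to the chain, with one ring carbon between the carbon that bears the ester and the carbon that bears C3. The alkyne is `Cl[C:6]#[CH:8]`, two carbons joined by a triple bond, with chlorine on C6 and hydrogen on C8. Its two ends therefore carry different atoms, and the drawn product tells which end meets which end of the nitrile sulfide. C3-C8 forms between the carbon that bears the benzene ring and the hydrogen-bearing end of the alkyne. S5-C6 forms between the sulfur and the chlorine-bearing end. C3-N9 and C8-C6, each drawn as a triple bond among the reactants, remain in place as bonds of the new ring, and the nitrogen-sulfur bond remains as well. The product `COC(=O)c1cccc(-[c:3]2[cH:8][c:6](Cl)[s:5][n:9]2)c1` holds a new five-membered ring of C3, N9, S5, C6 and C8, drawn without formal charges, with the benzene ring and its ester on C3, chlorine on C6 and hydrogen on C8. Barriers from the separated molecules, in electronic energy, in the gas phase, on geometries optimised at B3LYP-D3(BJ)/def2-SVP. This step's barrier reads 13.9 kcal/mol at M06-2X/def2-TZVP and 12.1 kcal/mol at ωB97M-V/def2-TZVP, a move by -1.8 kcal/mol. Its class, 298 steps computed alike, has a median of -1.8 kcal/mol for that change, with eight of ten from -2.5 kcal/mol to -1.2 kcal/mol: this step lies inside that span. A next step of this class computed alike: its barrier at M06-2X/def2-TZVP plus the class's median, give or take 0.7 kcal/mol, is what to expect at ωB97M-V/def2-TZVP: it held in eight of ten or more of these steps. Tried on this step: 12.1 kcal/mol expected, 12.1 kcal/mol found at ωB97M-V/def2-TZVP: off by 0.0 kcal/mol, inside the allowance.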